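In `COC[N+:3]([B-:9](Cl)(Cl)[CH2:7][CH:5]=[CH2:6])=[CH2:8]>>COC[N:3]([B:9](Cl)Cl)[CH2:8][CH2:6][CH:5]=[CH2:7]` the bond C6-C8 forms and the bond C7-B9 breaks. As drawn, from left to right, this step is a transfer of the allyl group from boron to the imine carbon within the adduct of an allylborane with an imine, over a ring of six, giving an aminoborane. The reactant `[CH2:6]=[CH:5][CH2:7][B-:9](Cl)(Cl)[N+:3](=[CH2:8])COC` is a neutral molecule with two formal charges. B9, formally negative, carries two chlorine atoms, the allyl chain through its methylene carbon C7, and N3, formally positive. N3 also bears a methoxymethyl group, joined through that group's methylene carbon, and a double bond to C8, a methylene end. In the allyl chain, C7 is joined to C5, a carbon with one hydrogen, and C5 carries the double bond to the methylene end C6. The product is `[CH2:7]=[CH:5][CH2:6][CH2:8][N:3](COC)[B:9](Cl)Cl`. In it, C5-C7 rises to a double bond, C6-C5 drops to a single bond, and N3-C8 drops to a single bond. Neither N3 nor B9 bears a formal charge there, and B9 has three neighbours, the two chlorine atoms and N3. The new chain runs from N3 through C8 and C6 to C5 and ends in the methylene carbon C7. As its zero a barrier has the reactant at its lowest located minimum; every structure stays as optimised in the gas phase; a solvent model changes the energy alone; the barriers told here are electronic energies, all at B3LYP-D3(BJ)/def2-SVP. In the gas phase this step's barrier is 13.1 kcal/mol; in a conductor-like polarizable continuum model of toluene it is 14.1 kcal/mol; the shift with the change of medium is +1.0 kcal/mol. Across the 81 steps counted in this class, the barrier shifts by a median of +1.2 kcal/mol, in eight of ten steps by +0.5 kcal/mol to +1.8 kcal/mol; this step belongs to those counted and lies within that span. With a further step of the class in view, to get the barrier in the conductor-like model of toluene, add 1.2 kcal/mol to the one in the gas phase; the margin on that is 0.7 kcal/mol, the span's greatest distance from the median; the margin takes up the spread of the shift: how near a continuum model comes to a real solvent is another matter; more than half of the median shift is margin here (0.7 kcal/mol of 1.2 kcal/mol): the direction carries to a further step, the size much less so. With this step's own numbers the rule reads 13.1 kcal/mol plus 1.2 kcal/mol, or 14.3 kcal/mol, while the conductor-like model of toluene gives 14.1 kcal/mol, a distance of 0.2 kcal/mol, inside the margin; the barrier in the gas phase, left as it is, lies 1.0 kcal/mol from the value computed in the conductor-like model of toluene. The transition state computed for this step is a boat.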